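`C=C[C:1](C(=O)OC)=[N+:6]=[N-:8].N#C[C:4]#[C:3]C#N`

Question: which bonds change when this diazo ester meets this dicyano alkyne, and what barrier does the step have?

C1 of the diazo compound carries a vinyl group and a methyl ester group, and it is doubly bonded to N6. N6 bears the formal positive charge and is doubly bonded to N8, the end of the chain, which bears the formal negative charge. In the alkyne, C3 and C4 are joined by a triple bond, and each of these two carbons bears one cyano group. The step as drawn is `C=C[C:1](C(=O)OC)=[N+:6]=[N-:8].N#C[C:4]#[C:3]C#N>>C=C[C@:1]1(C(=O)OC)[N:6]=[N:8][C:3](C#N)=[C:4]1C#N`. The step drawn here, read from left to right, is a 1,3-dipolar cycloaddition of a diazo compound to an alkyne.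

The two ends of the diazo chain are C1 and N8, and they meet the two alkyne carbons C4 and C3. Two bonds form: C1-C4 is a new bond between two carbons, and N8-C3 is a new bond between nitrogen and carbon. Within the diazo chain, C1-N6 drops to a single bond. Within the alkyne, C4-C3 drops to a double bond. N6-N8 is drawn as a double bond on both sides of the arrow. The vinyl group, the ester group and the two cyano groups are drawn unchanged on the atoms that carried them.

What is new in the product is a ring of five members, made of C1, N6, N8, C3 and C4. C1 now bears four different groups and is a stereocentre, and the formal charges on N6 and N8 are gone.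

Counted from the separated molecules: electronic energies, gas phase, geometries from B3LYP-D3(BJ)/def2-SVP throughout. From M06-2X/def2-TZVP to ωB97M-V/def2-TZVP this step's barrier goes from 16.8 kcal/mol to 14.3 kcal/mol: by -2.5 kcal/mol. The 226 steps of its class computed alike show -1.9 kcal/mol in the median for that change, eight of ten between -2.4 kcal/mol and -1.4 kcal/mol: this step lies under the lower end of that span. A next step of this class computed alike: its barrier at M06-2X/def2-TZVP plus the class's median, give or take 0.5 kcal/mol, is what to expect at ωB97M-V/def2-TZVP: it held in eight of ten or more of these steps. For this step the sum is 14.9 kcal/mol and the barrier at ωB97M-V/def2-TZVP 14.3 kcal/mol: 0.6 kcal/mol apart, outside the allowance.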